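The ring in which the bonds change has six atoms at the saddle point of `C[C:7](O)=[O:4].N[CH2:9][CH2:2][NH2:5]>>C[C:7](O)([OH:4])[CH2:9]N.[NH:5]=[CH2:2]`, and it runs C7, O4, H5, N5, C2, C9 and back to C7. C7 is the carbonyl carbon of `C[C:7](=[O:4])O` and O4 is its doubly bonded oxygen. In `N[CH2:9][CH2:2][NH2:5]`, C9 and C2 are the two methylene carbons, N5 is the nitrogen on C2, and H5 is a hydrogen on N5. Two bonds form, C9-C7 and H5-O4, and two break, C9-C2 and N5-H5. C2-N5 rises to a double bond and C7-O4 drops to a single bond. The products are `C[C:7](O)([OH:4])[CH2:9]N`, which carries two hydroxyl groups on C7, and `C=N`.

The saddle point and the minima on both sides were optimised at B3LYP-D3(BJ)/def2-SVP in the gas phase, and each further level in this discussion is a single point on those structures. Two questions are open. How high is the barrier of this step, and what number does each further level give for this one saddle point? For the present case, energies are given in electronic energy at B3LYP-D3(BJ)/def2-SVP in the gas phase, unless something else is named, and a barrier is counted from the separated molecules. The optimised structures carry a 79.1 kcal/mol barrier in electronic energy above the separated molecules at B3LYP-D3(BJ)/def2-SVP in the gas phase. For the step as a whole, the calculation finds a reaction energy in electronic energy between the separate, relaxed molecules of the two sides at B3LYP-D3(BJ)/def2-SVP in the gas phase that comes to 22.4 kcal/mol.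

One single point leaves out the dispersion term. The saddle point then carries an 86.6 kcal/mol barrier in electronic energy above the separated molecules at B3LYP/def2-SVP//B3LYP-D3(BJ)/def2-SVP in the gas phase. The overall step has a reaction energy in electronic energy between the separate, relaxed molecules of the two sides at B3LYP/def2-SVP//B3LYP-D3(BJ)/def2-SVP in the gas phase that comes to 23.7 kcal/mol. The term itself has a number of its own: at B3LYP-D3(BJ)/def2-SVP, in electronic energy, the D3(BJ) dispersion term lowers the barrier, counted from the separated molecules, by 7.4 kcal/mol.

The next single point changes functional and basis set at once. Here the computed saddle point has an 87.8 kcal/mol barrier in electronic energy above the separated molecules at M06-2X/def2-TZVP//B3LYP-D3(BJ)/def2-SVP in the gas phase. The overall step comes with a reaction energy in electronic energy between the separate, relaxed molecules of the two sides at M06-2X/def2-TZVP//B3LYP-D3(BJ)/def2-SVP in the gas phase that comes to 20.3 kcal/mol. Set beside the level of the structures, going from B3LYP-D3(BJ)/def2-SVP to M06-2X/def2-TZVP//B3LYP-D3(BJ)/def2-SVP, in electronic energy in the gas phase, raises the barrier, counted from the separated molecules, by 8.6 kcal/mol.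

One single point remains. On the same structures the six-atom saddle point carries an 89.4 kcal/mol barrier in electronic energy above the separated molecules at ωB97M-V/def2-TZVP//B3LYP-D3(BJ)/def2-SVP in the gas phase. The overall step comes with a reaction energy in electronic energy between the separate, relaxed molecules of the two sides at ωB97M-V/def2-TZVP//B3LYP-D3(BJ)/def2-SVP in the gas phase that comes to 21.0 kcal/mol. Measured from the level of the structures, going from B3LYP-D3(BJ)/def2-SVP to ωB97M-V/def2-TZVP//B3LYP-D3(BJ)/def2-SVP, in electronic energy in the gas phase, raises the barrier, counted from the separated molecules, by 10.2 kcal/mol.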